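In the diene `C=C(C)C(=C)OC`, written with labels as `CO[C:6]([C:2](C)=[CH2:8])=[CH2:4]`, C6 carries a methoxy group and C2 a methyl group, while the two outer carbons, C4 and C8, are unsubstituted methylene ends. The partner `[CH2:1]=[O:5]` is a carbonyl compound whose carbon C1 bears only hydrogen atoms and is doubly bonded to O5. In the product `CO[C:6]1=[C:2](C)[CH2:8][O:5][CH2:1][CH2:4]1` these atoms lie in a six-membered ring. Reading one side against the other, C4-C1 forms and C8-O5 forms. C4-C6 drops to a single bond, C2-C8 drops to a single bond and C1-O5 drops to a single bond, whereas C6-C2 rises to a double bond, which keeps the methoxy and methyl groups on its two carbons. The oxygen is thus joined to the methylene end next to the methyl-bearing carbon, and C1 to the methylene end next to the methoxy-bearing carbon.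

The saddle point and the minima on both sides were optimised at B3LYP-D3(BJ)/def2-SVP; every other level enters as a single point on those structures. How high is the barrier at the level of the geometry, and what does each of the other levels do to it? As a convention, unless something else is named, an energy here is an electronic energy at B3LYP-D3(BJ)/def2-SVP in the gas phase, and a barrier is counted from the separated molecules. The starting value is a 15.3 kcal/mol barrier in electronic energy above the separated molecules at B3LYP-D3(BJ)/def2-SVP in the gas phase. For the dispersion term, at B3LYP-D3(BJ)/def2-SVP, in electronic energy, the D3(BJ) dispersion term lowers the barrier, counted from the separated molecules, by 4.9 kcal/mol. With the basis set exchanged, in electronic energy in the gas phase, the change from B3LYP-D3(BJ)/def2-SVP to B3LYP-D3(BJ)/def2-TZVP//B3LYP-D3(BJ)/def2-SVP raises the barrier, counted from the separated molecules, by 2.7 kcal/mol. With the next level, in electronic energy in the gas phase, the change from B3LYP-D3(BJ)/def2-SVP to M06-2X/6-311+G(d,p)//B3LYP-D3(BJ)/def2-SVP raises the barrier, counted from the separated molecules, by 5.5 kcal/mol. Then, in electronic energy in the gas phase, the change from B3LYP-D3(BJ)/def2-SVP to M06-2X/def2-TZVP//B3LYP-D3(BJ)/def2-SVP raises the barrier, counted from the separated molecules, by 6.3 kcal/mol. Finally, in electronic energy in the gas phase, the change from B3LYP-D3(BJ)/def2-SVP to ωB97X-D/6-311+G(d,p)//B3LYP-D3(BJ)/def2-SVP raises the barrier, counted from the separated molecules, by 4.5 kcal/mol.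

What are the barriers themselves? Set side by side, the barrier in electronic energy above the separated molecules in the gas phase, always with the saddle point and the minima on both sides as optimised at B3LYP-D3(BJ)/def2-SVP, comes to 15.3 kcal/mol at B3LYP-D3(BJ)/def2-SVP, 20.1 kcal/mol at B3LYP/def2-SVP, 18.0 kcal/mol at B3LYP-D3(BJ)/def2-TZVP, 20.8 kcal/mol at M06-2X/6-311+G(d,p), 21.6 kcal/mol at M06-2X/def2-TZVP and 19.7 kcal/mol at ωB97X-D/6-311+G(d,p).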